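Put yourself in the forecaster's chair. You may look at the two structures and at the bonds that change, and you know which level and medium were asked for; you see no energy, no distance and no bond order from the calculation. This is what lay on the desk: `O=[N+]([O-])c1cccc([N:6]=[N+:8]=[N-:9])c1.COC(=O)C[C:4]#[CH:2]>>COC(=O)C[c:4]1[n:6](-c2cccc([N+](=O)[O-])c2)[n:8][n:9][cH:2]1`.

As drawn, from left to right, this step is a 1,3-dipolar cycloaddition of an azide to an alkyne.

Partner A is `[N-:9]=[N+:8]=[N:6]c1cccc([N+](=O)[O-])c1`, which bears N6, N8 and N9, and partner B is `[CH:2]#[C:4]CC(=O)OC`, which bears C2 and C4.

Read the drawing with me. N6 is the azide nitrogen that carries the aryl ring, and the nitro group stands on that ring. N9 is the terminal nitrogen of the azide, with N8 between the two. C2 is the alkyne carbon that still bears its hydrogen. C4 is the alkyne carbon that carries the side chain, a methylene joined to the ester group. Two bonds form, N6-C4 and N9-C2. The ring of the product as drawn holds five atoms.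

So where would you go from there? The forecaster reasoned that the nitro group would drain electron density from the azide and trim the barrier. It thought that the methylene would insulate the triple bond from the ester group. The forecaster argued that the aryl-bearing N6 meeting the substituted C4 would make that contact the harder one. It expected N9-C2 to be the shorter contact at the transition state, and it expected N6-C4 to be the longer one. The forecaster pictured the triple bond and the azide both bending while both contacts stayed long, and it concluded that the transition state would be central. The forecaster reasoned that the harder contact would partly cancel the gain from the nitro group, and that this balance would fix the barrier.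

Now open the calculation. What kind of point have you got? The saddle point carries a single imaginary frequency of 417i cm-1.

How long are the two contacts? The optimised structure has an N6-C4 distance of 2.30 Å at the transition state. The forecast of 2.28 Å for N6-C4 came out 0.02 Å too short, which counts as a hit. The remaining contact shows an N9-C2 distance of 2.06 Å. The forecast of 2.14 Å for N9-C2 came out 0.08 Å too long, which counts as a hit. And where do these contacts end up? The path ends with an N6-C4 distance of 1.37 Å at the product end of the path and an N9-C2 distance of 1.36 Å.

Fix the terms for the next question: by bond order is meant the Wiberg bond order in the IAO basis, by charge the IAO charge, at B3LYP-D3(BJ)/def2-SVP. Along the path the bonds change in one stage. How far have the bonds come? The saddle point has an N6-C4 bond order of 0.24 at the transition state and an N9-C2 bond order of 0.36. Inside the partners you find an N8-N9 bond order of 2.11 and a C4-C2 bond order of 2.51. N6-C4 stands at 19% of its change in bond order. N9-C2 stands at 27% of its change in bond order. The two forming bonds have made 23% of their change in bond order on average. The blind forecast that the transition state would be central does not hold: this is an early transition state.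

Now to the energies. Unless something else is named, barriers are counted from the separated molecules and given in electronic energy with zero-point energy, in the gas phase, at ωB97M-V/def2-TZVP//B3LYP-D3(BJ)/def2-SVP.

What does it cost to bring the partners into the shape of the saddle point, and what comes back from their contact? The 20.0 kcal/mol of electronic energy to distort partner A, the 8.7 kcal/mol of electronic energy to distort partner B and the electronic interaction energy of -20.0 kcal/mol between them add up to the barrier of 8.7 kcal/mol in electronic energy above the separated molecules at B3LYP-D3(BJ)/def2-SVP in the gas phase.

And the frontier orbitals of the separated partners? The gap from the HOMO of partner B to the LUMO of partner A at B3LYP-D3(BJ)/def2-SVP, 4.7 eV, is smaller than the gap from the HOMO of partner A to the LUMO of partner B at B3LYP-D3(BJ)/def2-SVP, 7.1 eV.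

What does a surrounding medium do? At B3LYP-D3(BJ)/def2-SVP, in electronic energy, the SMD (solvation model based on density) continuum model of acetonitrile in place of the gas phase raises the barrier, counted from the separated molecules, by 1.8 kcal/mol. For the other medium, at B3LYP-D3(BJ)/def2-SVP, in electronic energy, the SMD (solvation model based on density) continuum model of toluene in place of the gas phase moves the barrier, counted from the separated molecules, by 0.8 kcal/mol: the two values count as about the same.

What does the whole step deliver? Across it the calculation has a reaction energy of -68.1 kcal/mol at ωB97M-V/def2-TZVP//B3LYP-D3(BJ)/def2-SVP in the gas phase, in electronic energy with zero-point energy, between the separate, relaxed molecules of the two sides.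

That leaves the height of the climb, the question you began with. Keeping the structures of the saddle point and of the minima on both sides as B3LYP-D3(BJ)/def2-SVP gave them, the barrier in electronic energy with zero-point energy above the separated molecules in the gas phase is 9.6 kcal/mol at B3LYP-D3(BJ)/def2-SVP, 10.4 kcal/mol at PBE0-D3(BJ)/def2-SVP, 14.4 kcal/mol at PBE0-D3(BJ)/def2-TZVP, 16.1 kcal/mol at ωB97X-D/6-311+G(d,p) and 16.9 kcal/mol at ωB97M-V/def2-TZVP. The blind forecast of 26.0 kcal/mol for the barrier in electronic energy with zero-point energy above the separated molecules at ωB97M-V/def2-TZVP//B3LYP-D3(BJ)/def2-SVP in the gas phase came out 9.1 kcal/mol too high.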